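What happens to this five-membered ring when it loses sulfur dioxide, and what separates the route to the Z-alkene from the route to the E-alkene?

Good question, and we can begin with the drawing alone. Take the reactant of the Z-alkene path, `O=[S:8]1(=O)[CH2:2][CH:9]=[CH:7][C@@H:6]1c1ccc(Cl)cc1`. The ring has five members, one sulfur and four carbons. The sulfur, S8, carries two oxygens and is bonded to two carbons. On one side is C2, a methylene end with two hydrogens and no other group. On the other side is C6, which bears one hydrogen and the chlorophenyl ring. C2 is joined to C9, C6 is joined to C7, and C7 and C9 share the double bond of the ring. C6 is the one stereocentre. The reactant of the E-alkene path, `O=[S:8]1(=O)[CH2:2][CH:9]=[CH:7][C@H:6]1c1ccc(Cl)cc1`, is drawn with the other hand of C6, and the two drawings are mirror images, but either enantiomer can take either path.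

Now let us look at the bonds. Here are the two reactions, written out in full: `O=[S:8]1(=O)[CH2:2][CH:9]=[CH:7][C@@H:6]1c1ccc(Cl)cc1>>O=[S:8]=O.Clc1ccc(/[CH:6]=[CH:7]\[CH:9]=[CH2:2])cc1` and `O=[S:8]1(=O)[CH2:2][CH:9]=[CH:7][C@H:6]1c1ccc(Cl)cc1>>O=[S:8]=O.Clc1ccc(/[CH:6]=[CH:7]/[CH:9]=[CH2:2])cc1`. In each, C2-S8 breaks, C6-S8 breaks, and sulfur dioxide leaves. C2-C9 rises to a double bond, C7-C6 rises to a double bond, and C9-C7 drops to a single bond. What remains is a diene with the chlorophenyl ring on its end carbon, C6. The fork lies in the name: the product carries its C7-C6 double bond as Z on one path and as E on the other.

From the structures alone, what would one expect? The forecaster mistakenly pictured the two terminal carbons turning in the same sense during the loss of sulfur; this thermal reaction is disrotatory, so they turn in opposite senses. Outward turning of the aryl group on C6 would give the E-alkene, and inward turning would give the Z-alkene. The forecaster reasoned that inward turning would push the ortho hydrogens of the ring against the hydrogen on C9 (a mistake: that hydrogen points outward as the five-membered ring opens, and the aryl group would crowd the inner hydrogen on C2 instead). It argued that this penalty would appear already at the transition state. It thought that the outward path would let the ring lie flat and conjugated throughout. The forecaster expected that the E-alkene path would have the lower barrier, and that the gap would be what an aryl group forced to the inside of a forming diene should bring.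

Barriers are counted from the reactant at its lowest located minimum; unless something else is named they are given in electronic energy, in the gas phase, at ωB97M-V/def2-TZVP//B3LYP-D3(BJ)/def2-SVP. For the order of the two barriers, the blind forecast that the E-alkene path would have the lower barrier holds: the barrier in electronic energy above the reactant at its lowest located minimum at ωB97M-V/def2-TZVP//B3LYP-D3(BJ)/def2-SVP in the gas phase on the E-alkene path, 29.4 kcal/mol, is lower than that on the Z-alkene path, 34.4 kcal/mol. The blind forecast of 4.0 kcal/mol for the gap by which the E-alkene path would lie below the other, both barriers taken in electronic energy above the reactant at its lowest located minimum at ωB97M-V/def2-TZVP//B3LYP-D3(BJ)/def2-SVP in the gas phase, came out 1.0 kcal/mol too small, which counts as a hit. Side by side, the barrier in electronic energy above the reactant at its lowest located minimum at ωB97M-V/def2-TZVP//B3LYP-D3(BJ)/def2-SVP in the gas phase of the E-alkene path lies 5.0 kcal/mol below that of the Z-alkene path. The E-alkene path is favoured over the Z-alkene path, of the paths computed.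

What do the two transition states look like? Before we read them, one convention: the bond orders are of Wiberg's kind, in the IAO basis and the charges are IAO charges, at B3LYP-D3(BJ)/def2-SVP. Take the Z-alkene path and its two bonds to sulfur, where C2-S8 at the Z-alkene transition state, 2.24 Å, is shorter than C6-S8, 2.47 Å. Turn then to the E-alkene path and the same pair of bonds, where C6-S8 at the E-alkene transition state, 2.43 Å, is longer than C2-S8, 2.20 Å. Now compare each bond across the paths. C2-S8 at the E-alkene transition state, 2.20 Å, is shorter than that bond at the Z-alkene transition state, 2.24 Å, and C6-S8 at the Z-alkene transition state, 2.47 Å, is longer than that bond at the E-alkene transition state, 2.43 Å. For the place of the saddle point along each route, the transition state is central in both paths.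

Next comes the sulfur atom, the one that departs with its two oxygens. The charge on S8 at the Z-alkene transition state, 1.49 e, is more negative than that at the E-alkene transition state, 1.52 e. On the two carbons bonded to sulfur in the reactant, the two paths are about the same in the charge on C2 and the charge on C6, all at the transition state.

Beyond the transition states lie the separated products, sulfur dioxide and the diene. The reaction energy in electronic energy between the separate, relaxed molecules of the two sides at ωB97M-V/def2-TZVP//B3LYP-D3(BJ)/def2-SVP in the gas phase on the Z-alkene path, 15.9 kcal/mol, is higher than that on the E-alkene path, 13.6 kcal/mol. Finally, set a second pair of barriers beside the first: the barrier in electronic energy above the reactant at its lowest located minimum at B3LYP-D3(BJ)/def2-SVP in the gas phase on the E-alkene path, 15.6 kcal/mol, is lower than that on the Z-alkene path, 19.1 kcal/mol.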